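Student: Which bonds have to be made and broken in `COC(=O)[C:5](/[CH:7]=[CH:1]/c1ccccn1)=[N+:4]=[N-:6]>>COC(=O)[C:5]1=[CH:7][C@@H:1](c2ccccn2)[N:6]=[N:4]1`, and what barrier do I allow for it?

Tutor: The bond to make is C1-N6, and it joins the alkene carbon that carries the pyridine ring to the terminal nitrogen of the diazo group. The step drawn here, read from left to right, is a 1,5-electrocyclisation of a vinyldiazo compound to a 3H-pyrazole. Let us read the reactant along its chain of five atoms, from N6 to C1. N6 carries the formal minus charge and N4 the formal plus charge, and N4 is doubly bonded to C5. C5 bears the methyl ester group and is singly bonded to C7. C7 bears one hydrogen and is doubly bonded to C1. C1 bears one hydrogen and the pyridine ring, which is attached through the ring carbon next to the pyridine nitrogen. The drawing has C5 and the pyridine ring trans across C1-C7. In the drawing, no bond breaks outright. The carbon-nitrogen bond at C5 drops to a single bond, C1-C7 drops to a single bond, and C7-C5 rises to a double bond. The new bond closes a five-membered ring of C5, C7, C1, N6 and N4, the formal charges are gone, and C1 is now a stereocentre bearing hydrogen, the pyridine ring, C7 and N6.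

Geometries from B3LYP-D3(BJ)/def2-SVP; on them electronic energies in the gas phase, barriers from the reactant at its lowest located minimum. This step's barrier reads 30.4 kcal/mol at B3LYP/def2-SVP and 29.7 kcal/mol at B3LYP-D3(BJ)/def2-SVP, a move by -0.7 kcal/mol. Its class, 99 steps computed alike, has a median of -0.3 kcal/mol for that change, with eight of ten from -0.7 kcal/mol to 0.0 kcal/mol: this step lies at the lower edge of that span. The class's median move is small, -0.3 kcal/mol, so it is the allowance that counts; the class's median added to the barrier at B3LYP/def2-SVP estimates the barrier at B3LYP-D3(BJ)/def2-SVP for a next step computed alike, 0.4 kcal/mol being the allowance: for eight of ten or more of the counted steps the allowance was enough. With no median added, this step's two barriers, 30.4 kcal/mol and 29.7 kcal/mol, are 0.7 kcal/mol apart; the sum with the median, 30.1 kcal/mol, is 0.4 kcal/mol off, within the allowance. This step is one of the 99 steps counted.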